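How high is the barrier when this thiocyanate shifts its carbon skeleton from sulfur to nitrogen, and does the geometry of the new alkene make a difference?

Let us take it slowly, and start with the molecule as drawn, `C1CCC([C@@H:4]([CH:7]=[CH2:9])[S:2][C:8]#[N:5])C1`. Begin with C4. It carries one hydrogen, a cyclopentyl ring, the sulfur S2 and the alkene carbon C7. Next to it, C7 is doubly bonded to C9, a methylene end. The sulfur S2 is bonded on to C8, and C8 is triply bonded to N5, which closes off the thiocyanate group.

Now read the reaction as drawn, `C1CCC([C@@H:4]([CH:7]=[CH2:9])[S:2][C:8]#[N:5])C1>>C1CCC(/[CH:4]=[CH:7]\[CH2:9][N:5]=[C:8]=[S:2])C1`. N5-C9 forms and S2-C4 breaks. The double bond of the alkene moves along the chain: C4-C7 rises to a double bond and C7-C9 drops to a single bond. At the other end of the drawing, C8-S2 rises to a double bond, N5-C8 drops from a triple to a double bond, and the product carries an isothiocyanate group on C9.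

The rival path is `C1CCC([C@@H:4]([CH:7]=[CH2:9])[S:2][C:8]#[N:5])C1>>C1CCC(/[CH:4]=[CH:7]/[CH2:9][N:5]=[C:8]=[S:2])C1`. It makes and breaks the same bonds, from the same reactant. The two differ in one thing, the geometry of the new alkene in the product, and that gives them their names: the Z-alkene path and the E-alkene path. On both, the reacting atoms form a ring of six atoms at the transition state: C4, C7, C9, N5, C8 and S2.

What would a forecaster say from the structures alone? The forecaster pictured the six reacting atoms in a chair-like ring. The forecaster reasoned that the cyclopentyl group would sit pseudo-equatorial on the way to the E-alkene and pseudo-axial on the way to the Z-alkene. A pseudo-axial group should press against the thiocyanate fragment and a hydrogen on C9 across that ring; the forecaster mistakenly counted the hydrogen on C7 too, which points away from such a group. The forecaster thought that a loose ring with long bonds to sulfur and nitrogen would soften this penalty. The forecaster expected that the E-alkene path would have the lower barrier. The forecaster guessed a figure for the gap as well.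

Now for the energies: unless something else is named, an energy here is an electronic energy at ωB97M-V/def2-TZVP on geometries from B3LYP-D3(BJ)/def2-SVP in the gas phase, and a barrier is counted from the reactant at its lowest located minimum. On the direction, the blind forecast that the E-alkene path would have the lower barrier holds: the barrier in electronic energy above the reactant at its lowest located minimum at ωB97M-V/def2-TZVP//B3LYP-D3(BJ)/def2-SVP in the gas phase on the E-alkene path, 24.8 kcal/mol, is lower than that on the Z-alkene path, 26.6 kcal/mol. The blind forecast of 2.5 kcal/mol for the gap by which the E-alkene path would lie below the other, both barriers taken in electronic energy above the reactant at its lowest located minimum at ωB97M-V/def2-TZVP//B3LYP-D3(BJ)/def2-SVP in the gas phase, came out 0.7 kcal/mol too large, which counts as a hit.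

Both barriers start from the same reactant, and that lets us set the two paths side by side. Taken in that way, the E-alkene path is favoured over the Z-alkene path, of the paths computed, and the barrier in electronic energy above the reactant at its lowest located minimum at ωB97M-V/def2-TZVP//B3LYP-D3(BJ)/def2-SVP in the gas phase of the Z-alkene path lies 1.8 kcal/mol above that of the E-alkene path.

You may want to know next what the two transition states look like. Bond orders are Wiberg bond orders in the IAO basis, at B3LYP-D3(BJ)/def2-SVP. Where does each one stand along its path? The transition state is central in both paths. Which of the two drawn bonds, N5-C9 or S2-C4, has come the greater distance at each saddle point? At the E-alkene transition state, S2-C4 is further along than N5-C9, and at the Z-alkene transition state, S2-C4 is further along than N5-C9.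

Now compare the two saddle points directly, bond by bond. The two paths are about the same in the N5-C9 distance, the S2-C4 distance, the share of its change in bond order that N5-C9 has made and the share of its change in bond order that S2-C4 has made, all at the transition state.

The products are the other place to look, as the two alkenes differ in their drawn geometry. Here the reaction energy in electronic energy between the reactant and the product, each at its lowest located minimum at ωB97M-V/def2-TZVP//B3LYP-D3(BJ)/def2-SVP in the gas phase on the Z-alkene path, -3.2 kcal/mol, is higher than that on the E-alkene path, -4.4 kcal/mol.

Last, take the barriers once more, from the calculation that supplied the geometries: the barrier in electronic energy above the reactant at its lowest located minimum at B3LYP-D3(BJ)/def2-SVP in the gas phase on the Z-alkene path, 17.5 kcal/mol, is higher than that on the E-alkene path, 16.3 kcal/mol.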